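`F/[CH:8]=[CH:1]/[CH:9]=[CH2:2].c1cc(C[CH:5]=[O:7])co1`

Notes to self. Fluorine sits on C8, one end of the diene, and C2 at the other end is a bare methylene end. C5 is the aldehyde carbon, double-bonded to O7, and it carries a methylene linked to a furan ring. The reaction as drawn: `F/[CH:8]=[CH:1]/[CH:9]=[CH2:2].c1cc(C[CH:5]=[O:7])co1>>F[C@@H:8]1[CH:1]=[CH:9][CH2:2][O:7][C@@H:5]1Cc1ccoc1`. As drawn, from left to right, this step is a hetero-Diels-Alder reaction of a diene with a heterodienophile.

Two bonds form, C8-C5 and C2-O7, so a new six-membered ring closes in the product. C5-O7 drops to a single bond. C8-C1 and C9-C2 each drop to a single bond, and C1-C9 rises to a double bond. The reacting atoms form a ring of six atoms at the transition state, on the endo path.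

The forecaster reasoned that an aliphatic aldehyde is a poor dienophile without a catalyst. It judged that the fluorine on C8 would neither help nor badly hurt. The forecaster concluded from these two points what the barrier of this thermal addition would be. For the reaction energy, the forecaster reasoned that the bond exchange would be less favorable than in an all-carbon cycloaddition because the carbonyl pi bond is strong. It expected a small extra stabilization from fluorine moving onto a saturated carbon. The forecaster concluded that the step would still run downhill.

Now the climb itself. From here on, unless the sentence names something else, read every energy as electronic energy at ωB97M-V/def2-TZVP on geometries from B3LYP-D3(BJ)/def2-SVP in the gas phase and every barrier as measured from the separated molecules. The calculation gives a 25.2 kcal/mol barrier in electronic energy above the separated molecules at ωB97M-V/def2-TZVP//B3LYP-D3(BJ)/def2-SVP in the gas phase. On the height of that climb, the blind forecast of 33.0 kcal/mol for the barrier in electronic energy above the separated molecules at ωB97M-V/def2-TZVP//B3LYP-D3(BJ)/def2-SVP in the gas phase was 7.8 kcal/mol too high.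

Now the kinds of energy, one at a time. Zero-point energy brings a 27.5 kcal/mol barrier in electronic energy with zero-point energy above the separated molecules at ωB97M-V/def2-TZVP//B3LYP-D3(BJ)/def2-SVP in the gas phase. Enthalpy comes next, with a 26.4 kcal/mol barrier in enthalpy above the separated molecules at ωB97M-V/def2-TZVP//B3LYP-D3(BJ)/def2-SVP in the gas phase. Free energy then gives a 41.2 kcal/mol barrier in free energy (harmonic, 1 atm) above the separated molecules at ωB97M-V/def2-TZVP//B3LYP-D3(BJ)/def2-SVP in the gas phase.

The treatment of low modes after Grimme places each vibration's entropy between that of a harmonic oscillator and that of a free rotor, closer to the rotor the softer the vibration, while zero-point energy and enthalpy stay harmonic. With that treatment the free energy comes to a 41.8 kcal/mol barrier in free energy (low modes after Grimme, 1 atm) above the separated molecules at ωB97M-V/def2-TZVP//B3LYP-D3(BJ)/def2-SVP in the gas phase.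

The standard state is the last switch. The harmonic treatment then shows a 39.4 kcal/mol barrier in free energy (harmonic, 1 M) above the separated molecules at ωB97M-V/def2-TZVP//B3LYP-D3(BJ)/def2-SVP in the gas phase. The Grimme treatment shows a 39.9 kcal/mol barrier in free energy (low modes after Grimme, 1 M) above the separated molecules at ωB97M-V/def2-TZVP//B3LYP-D3(BJ)/def2-SVP in the gas phase.

Next, the same geometries under other functionals. Side by side, the barrier in electronic energy above the separated molecules in the gas phase, always with the saddle point and the minima on both sides as optimised at B3LYP-D3(BJ)/def2-SVP, comes to 19.0 kcal/mol at B3LYP-D3(BJ)/def2-SVP, 21.0 kcal/mol at PBE0-D3(BJ)/def2-TZVP, 24.8 kcal/mol at ωB97X-D/6-311+G(d,p) and 25.2 kcal/mol at ωB97M-V/def2-TZVP. Against the geometry's own level, in electronic energy in the gas phase, the change from B3LYP-D3(BJ)/def2-SVP to PBE0-D3(BJ)/def2-TZVP//B3LYP-D3(BJ)/def2-SVP raises the barrier, counted from the separated molecules, by 2.0 kcal/mol. In electronic energy in the gas phase, the change from B3LYP-D3(BJ)/def2-SVP to ωB97X-D/6-311+G(d,p)//B3LYP-D3(BJ)/def2-SVP raises the barrier, counted from the separated molecules, by 5.8 kcal/mol.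

Last, where the step leads. The path ends with a reaction energy of -20.1 kcal/mol in electronic energy between the minima at the two ends of the path at B3LYP-D3(BJ)/def2-SVP in the gas phase. Its companion is a reaction energy of -21.7 kcal/mol in electronic energy between the minima at the two ends of the path at ωB97M-V/def2-TZVP//B3LYP-D3(BJ)/def2-SVP in the gas phase. The separated molecules have a reaction energy of -27.4 kcal/mol in electronic energy between the separate, relaxed molecules of the two sides at ωB97M-V/def2-TZVP//B3LYP-D3(BJ)/def2-SVP in the gas phase. The blind forecast of -17.0 kcal/mol for the reaction energy in electronic energy between the separate, relaxed molecules of the two sides at ωB97M-V/def2-TZVP//B3LYP-D3(BJ)/def2-SVP in the gas phase was 10.4 kcal/mol too high.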